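`Cl[C:4]#[N+:5][N-:6]c1ccccc1.C[C:3]#[CH:9]`

Could you walk me through how this ring gets made, from the two starting molecules to the finished one?

Gladly. We begin with the ring of atoms in which the bonds change: it has five atoms, with C4, N5 and N6 coming from one molecule and C3 and C9 from the other. The reaction as drawn is `Cl[C:4]#[N+:5][N-:6]c1ccccc1.C[C:3]#[CH:9]>>C[c:3]1[n:6](-c2ccccc2)[n:5][c:4](Cl)[cH:9]1`. As drawn, from left to right, this step is a 1,3-dipolar cycloaddition of a nitrile imine to an alkyne.

Read the nitrile imine, `Cl[C:4]#[N+:5][N-:6]c1ccccc1`, from left to right. C4 carries the chlorine and a triple bond to N5, N5 bears the formal positive charge, and N6 bears the formal negative charge and the phenyl ring. In the alkyne, `[CH:9]#[C:3]C`, C3 carries the methyl group, C9 carries the hydrogen, and a triple bond joins the two. Now read the other side, `C[c:3]1[cH:9][c:4](Cl)[n:5][n:6]1-c1ccccc1`. That product is a five-membered ring with two nitrogen atoms side by side. The chlorine stays on C4, the phenyl ring on N6, the methyl group on C3 and the hydrogen on C9.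

Two bonds form. C4-C9 joins the chlorine-bearing carbon to the hydrogen-bearing end of the alkyne, and N6-C3 joins the phenyl-bearing nitrogen to the methyl-bearing end. What is open is how high the climb is, where the transition state lies, and the order of the two new bonds.

A word on the numbers to come: what follows is electronic energy at B3LYP-D3(BJ)/def2-SVP in the gas phase, with each barrier counted from the complex of the two partners, wherever nothing else is named. Likewise, by bond order is meant the Wiberg bond order in the IAO basis, by charge the IAO charge.

How high is the climb? The calculation gives a barrier of 6.6 kcal/mol at B3LYP-D3(BJ)/def2-SVP in the gas phase, in electronic energy, above the complex of the two partners, and next to it a barrier of 9.7 kcal/mol at ωB97M-V/def2-TZVP//B3LYP-D3(BJ)/def2-SVP in the gas phase, in electronic energy, above the complex of the two partners.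

Where does the transition state lie? 16% of the stretch of the path in which the bonds change lies before the transition state.

And how far have the forming bonds changed there? At the transition state the two forming bonds stand, on average, at 12% of their change in bond order; under 40% counts as early and over 60% as late, so it is early; the per cent of the stretch measures something else, the place on the way.

Take the distances C4-C9 and N6-C3 along the path: the point at 24% of the stretch of the path in which the bonds change has an electronic energy at B3LYP-D3(BJ)/def2-SVP in the gas phase of 5.6 kcal/mol above the complex of the two partners, with 2.19 Å for C4-C9 (bond order 0.32), 2.56 Å for N6-C3 (0.18).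

Do C4-C9 and N6-C3 change together, or one after the other? Along the path N6-C3 lags behind C4-C9. C4-C9 has made half of its change by 41% of the stretch of the path in which the bonds change. N6-C3 has made half of its change by 60% of that stretch. The path has a single stage.

Look again at C4-C9 and N6-C3: the point at 98% of the stretch of the path in which the bonds change has an electronic energy at B3LYP-D3(BJ)/def2-SVP in the gas phase of 90.2 kcal/mol below the complex of the two partners, with 1.45 Å for C4-C9 (bond order 1.23), 1.47 Å for N6-C3 (1.14). From the point at 98% of that stretch the energy has 15.9 kcal/mol yet to fall to the minimum at the product end of the path. The step has a -106.1 kcal/mol reaction energy at B3LYP-D3(BJ)/def2-SVP in the gas phase, in electronic energy, between the minima at the two ends of the path.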